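A: Take `C=[C:3](O)[O:4][C:9](=O)[NH2:7]` and `C=[C:3](C)[O:4][C:9](=O)[NH2:7]`. Both are drawn with C3 carrying a methylene group, the oxygen O4 and one further group: hydroxy in one member, methyl in the other. O4 is bonded to C9, and C9 bears a carbonyl oxygen and the amino nitrogen N7.

B: And the varied group sits on a reacting atom?

A: Directly on it. C3-N7 forms, C3-O4 breaks and C9-N7 breaks, and the four atoms C3, O4, C9 and N7 make up the ring at the saddle point. The products are carbon dioxide and `C=C(N)O` or `C=C(C)N`.

B: What would one say from the drawings alone?

A: The forecaster reasoned that C3 would carry positive character at the saddle point. It reasoned that a lone pair of the hydroxy oxygen could feed that centre, and that a methyl group should offer nothing to equal it. The forecaster thought the hydroxy proton might also ease the departure of O4. Some stabilisation of the hydroxy reactant was expected to offset part of this. The hydroxy member should then have the lower barrier.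

B: Conventions, please.

A: For the energies, unless something else is named, an energy here is an electronic energy at B3LYP-D3/TZVP in the gas phase, and a barrier is counted from the reactant as the data set optimised it on its own. The energies are the RGD1 data set's own, at B3LYP-D3/TZVP; the set assigned each saddle point to its reaction with a trained classifier and reports no path followed from any of them at a DFT level; bond orders and charges are ours, at B3LYP-D3(BJ)/def2-SVP on the data set's geometries.

B: How do the two barriers compare?

A: The calculation gives this result: the barrier in electronic energy at B3LYP-D3/TZVP in the gas phase (above the reactant as the data set optimised it on its own) of the hydroxy member and that of the methyl member lie 0.9 kcal/mol apart, which counts as about the same. On the barriers, then: the blind forecast that the hydroxy member would have the lower barrier does not hold: the barrier in electronic energy at B3LYP-D3/TZVP in the gas phase (above the reactant as the data set optimised it on its own) for the methyl member, 61.3 kcal/mol, and that for the hydroxy member, 62.2 kcal/mol, are about the same.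

B: Now the transition states. What do the charges mean here?

A: Throughout, charges are IAO charges and bond orders are Wiberg bond orders in the IAO basis, at B3LYP-D3(BJ)/def2-SVP on the data set's geometries. The group stands on C3. By the calculation, the charge on C3 at the transition state of the hydroxy member, 0.41 e, is more positive than that at the transition state of the methyl member, 0.26 e.

B: And the oxygen bonded to it in the reactant?

A: For O4 the calculation finds that the charge on O4 at the transition state of the methyl member, -0.43 e, is more positive than that at the transition state of the hydroxy member, -0.46 e. On nitrogen it gives a charge of -0.44 e on N7 at the transition state of the hydroxy member and a charge of -0.42 e on N7 at the transition state of the methyl member.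

B: How do the breaking bonds stand?

A: In one member there is a finding: C3-O4 is further along than C9-N7 at the transition state of the hydroxy member. Across the pair, the two members are about the same in the mean share of their change in bond order that the three forming and breaking bonds have made, the charge on C9 and the synchronicity, all at the transition state, and the transition state is central in both members.

B: What of the reaction energies?

A: According to the calculation, the reaction energy in electronic energy at B3LYP-D3/TZVP in the gas phase (between the molecules of the two sides, each as the data set optimised it on its own) for the hydroxy member, -3.9 kcal/mol, is higher than that for the methyl member, -7.3 kcal/mol.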